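How high is the barrier of this step? You will get that figure at the end of the walk, but first you have to read the drawing.

`[CuH:4]<-1(<-[C]2N(c3c(cc(C)cc3C)C)CCN2c2c(cc(cc2C)C)C)<-[CH2:1]=[CH:2]1[C@H](c1cccc(c1)OC)CC(=O)c1ccc(OC)cc1>>[Cu:4](<-[C]1N(c2c(C)cc(C)cc2C)CCN1c1c(C)cc(cc1C)C)[CH2:1][CH2:2][C@@H](CC(c1ccc(OC)cc1)=O)c1cccc(OC)c1`

An arrow in the drawing marks a ligand atom that lends electrons to the metal, and neighbouring carbons with arrows are held side-on as one unit. What sits on the metal at the start? At the start Cu4 holds a dimesityl imidazolidinylidene carbene. Its carbene carbon lies between two nitrogens in a saturated ring, and Cu4 stays bonded to that carbon from start to end. Beside this ligand, Cu4 carries H4 and holds the alkene through C1 and C2. C1 is a terminal methylene carbon. C2 bears a single substituent, a carbon with one hydrogen, a methoxyphenyl ring and a chain that ends in a methoxyphenyl ketone.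

What kind of step is this? The drawing shows an insertion of an alkene into a copper-hydrogen bond that leaves copper on the end carbon. Which atoms move? As the drawing has it, C2-H4 forms, and Cu4-H4 and Cu4-C2 break. After the step, Cu4 is bonded to the carbene carbon and to C1, and C2 is a methylene carbon carrying the former H4. The ketone is still in place at the end of its chain. The origin of both energies and geometries is OrbMol v2 (a neural network potential); the potential was trained to reproduce ωB97M-V/def2-TZVPD, and a small network, taught at that level on copper hydride insertions that leave copper on the inner carbon and on like steps at other metals, but on none that leave copper on the end carbon, corrected both geometries and energies.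

Now you can ask what the drawing leaves open. Which way round does the alkene add? The direction of addition was fixed by the drawing and not found by the calculation, and the direction that puts Cu4 on C2 is not part of this account. Does the hydride go for the alkene before anything else in the molecule? Whether the hydride would take another group of the molecule first was not examined. Which spin state do you take? All three points were computed with paired spins, as a singlet.

Now take the shape at each point, starting on the metal. Before the step Cu4-H4 is 1.56 Å, at the transition state 1.60 Å. Cu4-C2 runs from 2.03 Å before the step to 2.02 Å at the saddle. What about the new bond? C2-H4 is 1.61 Å at the saddle point. And the alkene carbons? C2-C1 runs from 1.38 Å before the step to 1.45 Å in the transition state. What can you say after the step? Bond lengths at the end are left out, as too few were checked.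

Back, then, to the opening question.

Barriers count from the first minimum, in gas-phase electronic energy. The path passes through a saddle point 12.9 kcal/mol above the start. The path was traced from a single starting conformer. And where does the step finish? The step ends 21.3 kcal/mol below its start. That leaves a barrier of 34.2 kcal/mol for the way back. One caution for your own estimate: the electronic energies include no zero-point energy, and a hydrogen moves in this step.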